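In `CN(C)C(=O)[C:3](=[O:2])[CH2:5][SiH:4](C)C>>CN(C)C(=O)[C:3]([O:2][SiH:4](C)C)=[CH2:5]`, a dimethylamide group stands next to C3, its carbonyl carbon bonded directly to that atom, and Si4 bears two methyl groups and one hydrogen. The step drawn here, read from left to right, is a 1,3-shift of a silyl group from carbon to oxygen. The reactant is a ketoamide: C3 is a ketone carbon, double-bonded to O2 and single-bonded to C5, and C5 is a methylene carbon that carries Si4. In this molecule the reacting atoms run as a chain from Si4 through C5 and C3 to O2, with O2 as a terminal atom bonded to C3 alone. The product `[CH2:5]=[C:3]([O:2][SiH:4](C)C)C(=O)N(C)C` is a silyl enol ether in which the same atoms run from C5 through C3 and O2 to Si4, with C5 at the end of the chain as a terminal methylene group. Si4-O2 is the new bond on the product side, and it joins the silicon atom to the former ketone oxygen. Si4-C5 breaks, leaving C5 with two hydrogens and C3 as its only heavy neighbour. C5-C3 rises to a double bond, and C3-O2 drops to a single bond. Both C3 and C5 are alkene carbons in the product, and C3 carries O2 and the amide carbonyl carbon as its two further neighbours. One set of geometries, optimised at B3LYP-D3(BJ)/def2-SVP, serves both levels; the energies are electronic, in the gas phase; by reaction energy is meant the difference between the reactant and the product, each at its lowest located minimum. The reaction energy of this step is -5.3 kcal/mol at B3LYP-D3(BJ)/def2-SVP, -8.2 kcal/mol at ωB97M-V/def2-TZVP: the reaction energy shifts by -2.9 kcal/mol. Over 203 counted steps of this class, the median shift is -1.8 kcal/mol, with eight of ten between -2.6 kcal/mol and -0.4 kcal/mol; among those counted, this step lies under that span. As to a further step of the class, take 1.8 kcal/mol off the value at B3LYP-D3(BJ)/def2-SVP, and the result estimates that step's reaction energy at ωB97M-V/def2-TZVP; 1.4 kcal/mol is the margin (how far that span reaches from its median); that margin is on the change of level alone. On this step: -5.3 kcal/mol less 1.8 kcal/mol gives -7.1 kcal/mol; at ωB97M-V/def2-TZVP the calculation gives -8.2 kcal/mol, a gap of 1.1 kcal/mol, inside the margin; since the margin is the span's longer side, a step beyond the end nearer the median can still lie inside it.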